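Question: how high is the barrier of the step below, and how does that number move with the level of theory and the medium?

The reactant is `C[C:3]([CH3:5])=[CH:1][C-:7](C)[N+:6]#[C:8]c1ccc(F)cc1`. C3 carries two methyl groups, and C5 with its H5 is one of them. C3 is double-bonded to C1, which bears a hydrogen and is joined to C7. C7 carries a further methyl group and the formal negative charge, and it is joined to N6, which carries the formal positive charge. N6 is triple-bonded to C8, and C8 bears the fluorophenyl ring. The product is `C[C:3](=[CH2:5])/[CH:1]=[C:7](C)\[N:6]=[CH:8]\c1ccc(F)cc1`, with no formal charges left. There, C8 bears the former H5 and is double-bonded to N6.

The step drawn here, read from left to right, is a [1,6] shift of hydrogen from a methyl group, cis to the dipole on the far carbon of the vinyl group, to the nitrile carbon of a C-vinyl nitrile ylide, giving a 2-azatriene.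

H5 leaves C5 and arrives at C8, and the chain between these two atoms runs through C3, C1, C7 and N6. The bond H5-C8 forms and H5-C5 breaks. In the same step, C5-C3 rises to a double bond, C1-C7 rises to a double bond and C3-C1 drops to a single bond.

Three questions are open. How high does the saddle point stand above the reactant? What happens to that number when the level changes on the same geometries? And what happens when a continuum medium replaces the gas phase?

For the answer, unless the sentence names something else, read every energy as electronic energy at ωB97M-V/def2-TZVP on geometries from B3LYP-D3(BJ)/def2-SVP in the gas phase and every barrier as measured from the reactant at its lowest located minimum. The calculation arrives at a barrier of 14.1 kcal/mol at ωB97M-V/def2-TZVP//B3LYP-D3(BJ)/def2-SVP in the gas phase, in electronic energy, above the reactant at its lowest located minimum.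

Now the levels, side by side: on the geometries optimised at B3LYP-D3(BJ)/def2-SVP, the saddle point's and those of the minima on both sides, the barrier in electronic energy above the reactant at its lowest located minimum in the gas phase comes to 10.5 kcal/mol at B3LYP-D3(BJ)/def2-SVP, 13.6 kcal/mol at M06-2X/6-31G(d), 8.8 kcal/mol at PBE0-D3(BJ)/def2-SVP, 12.0 kcal/mol at ωB97X-D/def2-SVP and 14.1 kcal/mol at ωB97M-V/def2-TZVP. Each shift is taken against the level of the geometries. For the first comparison, from B3LYP-D3(BJ)/def2-SVP to M06-2X/6-31G(d)//B3LYP-D3(BJ)/def2-SVP the barrier, counted from the reactant at its lowest located minimum, rises by 3.1 kcal/mol; both barriers are in electronic energy in the gas phase. Next, from B3LYP-D3(BJ)/def2-SVP to PBE0-D3(BJ)/def2-SVP//B3LYP-D3(BJ)/def2-SVP the barrier, counted from the reactant at its lowest located minimum, falls by 1.7 kcal/mol; both barriers are in electronic energy in the gas phase. The remaining comparison runs the same way: from B3LYP-D3(BJ)/def2-SVP to ωB97X-D/def2-SVP//B3LYP-D3(BJ)/def2-SVP the barrier, counted from the reactant at its lowest located minimum, rises by 1.5 kcal/mol; both barriers are in electronic energy in the gas phase.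

The medium comes last, with two solvents and two continuum models for each. For the first solvent, at B3LYP-D3(BJ)/def2-SVP, in electronic energy, a conductor-like polarizable continuum model of toluene in place of the gas phase moves the barrier, counted from the reactant at its lowest located minimum, by 0.7 kcal/mol: the two values count as about the same. With its second model, at B3LYP-D3(BJ)/def2-SVP, in electronic energy, the SMD (solvation model based on density) continuum model of toluene in place of the gas phase raises the barrier, counted from the reactant at its lowest located minimum, by 1.3 kcal/mol. Turning to the other solvent, at B3LYP-D3(BJ)/def2-SVP, in electronic energy, a conductor-like polarizable continuum model of acetonitrile in place of the gas phase raises the barrier, counted from the reactant at its lowest located minimum, by 1.4 kcal/mol. With its second model, at B3LYP-D3(BJ)/def2-SVP, in electronic energy, the SMD (solvation model based on density) continuum model of acetonitrile in place of the gas phase raises the barrier, counted from the reactant at its lowest located minimum, by 2.2 kcal/mol.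

Where does the step lead?

The step has a -19.4 kcal/mol reaction energy at B3LYP-D3(BJ)/def2-SVP in the gas phase, in electronic energy, between the minima at the two ends of the path.

The path ends with a -24.3 kcal/mol reaction energy at ωB97M-V/def2-TZVP//B3LYP-D3(BJ)/def2-SVP in the gas phase, in electronic energy, between the minima at the two ends of the path.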